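How high is the barrier of this step, and what do we mean by the barrier when several numbers can be quoted for it?

Let us begin with the groups in the drawing: in `O=[C:6]1[CH:5]=[C:4](C(F)(F)F)[C@@H:3]1C1OCCO1>>O=[C:6]=[CH:5]/[C:4](C(F)(F)F)=[CH:3]\C1OCCO1`, C6 carries the carbonyl oxygen, C5 a hydrogen, and C4 the trifluoromethyl group, while C3 carries a hydrogen and a ring with two oxygens, joined through the carbon between them. That ring is five-membered, and the ring holding the carbonyl is four-membered. Now read across the arrow. C6-C3 breaks. C6-C5 rises to a double bond, and so does C4-C3, while C5-C4 drops to a single bond.

As drawn, from left to right, this step is an electrocyclic ring opening of a cyclobutenone to a vinylketene.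

What could one foresee from the structures alone? The forecaster reasoned that leaving the four-membered ring should pay, and that conjugation of the ketene with the new alkene should pay as well. It expected a cost on the other side, from a sigma bond traded for a weaker pi bond and from the high energy of ketenes. It guessed that the open form would sit above the ring. For the barrier, the forecaster mistakenly took the ring on C3 to turn outward, though the drawn product has it turned inward, and reasoned that an outward turn and the carbonyl should both help, and that the trifluoromethyl group should help little.

Now we can turn to the calculation, one kind of energy at a time, and please keep in mind that every number here belongs to the same saddle point. What follows is electronic energy at ωB97M-V/def2-TZVP on geometries from B3LYP-D3(BJ)/def2-SVP in the gas phase wherever nothing else is named, with each barrier counted from the reactant at its lowest located minimum.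

For this saddle point the calculation has a barrier in electronic energy above the reactant at its lowest located minimum at ωB97M-V/def2-TZVP//B3LYP-D3(BJ)/def2-SVP in the gas phase that comes to 30.9 kcal/mol. Concerning the height of the climb, the blind forecast of 29.0 kcal/mol for the barrier in electronic energy above the reactant at its lowest located minimum at ωB97M-V/def2-TZVP//B3LYP-D3(BJ)/def2-SVP in the gas phase lies 1.9 kcal/mol under the calculated value and counts as a hit.

The next rung of the ladder is a barrier in electronic energy with zero-point energy above the reactant at its lowest located minimum at ωB97M-V/def2-TZVP//B3LYP-D3(BJ)/def2-SVP in the gas phase that comes to 29.2 kcal/mol. Then comes a barrier in enthalpy above the reactant at its lowest located minimum at ωB97M-V/def2-TZVP//B3LYP-D3(BJ)/def2-SVP in the gas phase that comes to 29.2 kcal/mol. The first free energy on the ladder is a barrier in free energy (harmonic, 1 atm) above the reactant at its lowest located minimum at ωB97M-V/def2-TZVP//B3LYP-D3(BJ)/def2-SVP in the gas phase that comes to 28.4 kcal/mol. The treatment of the low modes brings a barrier in free energy (low modes after Grimme, 1 atm) above the reactant at its lowest located minimum at ωB97M-V/def2-TZVP//B3LYP-D3(BJ)/def2-SVP in the gas phase that comes to 29.0 kcal/mol.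

One term still needs explaining. The standard state of a free energy names the reference concentration or pressure of each species, and for dissolved species that reference is a fixed molar concentration. The molar standard state brings a barrier in free energy (harmonic, 1 M) above the reactant at its lowest located minimum at ωB97M-V/def2-TZVP//B3LYP-D3(BJ)/def2-SVP in the gas phase that comes to 28.4 kcal/mol, and beside it a barrier in free energy (low modes after Grimme, 1 M) above the reactant at its lowest located minimum at ωB97M-V/def2-TZVP//B3LYP-D3(BJ)/def2-SVP in the gas phase that comes to 29.0 kcal/mol.

Finally, let us look at where the step leads. The path ends with a -1.7 kcal/mol reaction energy in electronic energy between the minima at the two ends of the path at ωB97M-V/def2-TZVP//B3LYP-D3(BJ)/def2-SVP in the gas phase. The same ends also show a -4.6 kcal/mol reaction energy in electronic energy between the minima at the two ends of the path at B3LYP-D3(BJ)/def2-SVP in the gas phase. The two sides also have a -1.7 kcal/mol reaction energy in electronic energy between the separate, relaxed molecules of the two sides at ωB97M-V/def2-TZVP//B3LYP-D3(BJ)/def2-SVP in the gas phase. The blind forecast of 5.0 kcal/mol for the reaction energy in electronic energy between the separate, relaxed molecules of the two sides at ωB97M-V/def2-TZVP//B3LYP-D3(BJ)/def2-SVP in the gas phase lies 6.7 kcal/mol over the calculated value.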